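Notes for later, this one step only. Reactant end: as drawn, two separate molecules. The step is `[CH:6]#[N+:3][S-:2].CC[C:7]#[C:5]C(=O)OC>>CC[c:7]1[s:2][n:3][cH:6][c:5]1C(=O)OC`. As drawn, from left to right, this step is a 1,3-dipolar cycloaddition of a nitrile sulfide to an alkyne.

Read the left-hand molecule atom by atom. C6 carries the one hydrogen and is triply bonded to N3. N3 carries the positive formal charge and is bonded to S2, and S2 carries the negative formal charge. That makes a chain of three heavy atoms with S2 at one end and C6 at the other. The second molecule has a triple bond between C5 and C7. C7 bears the ethyl group. C5 bears the ester group, a methyl ester.

Now the right-hand side. The molecule drawn there has a five-membered ring with one sulfur, one nitrogen and three carbons in it. Going round the ring by labels: S2, N3, C6, C5, C7, and back to S2. The ethyl group stays on C7, the ester group stays on C5, and the hydrogen stays on C6. Comparing the two sides, two bonds form: C6-C5 and S2-C7. Nothing on the drawing breaks. C6-N3 and C5-C7 are drawn triple on the left and as ring bonds on the right, so both count among the bonds to keep an eye on.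

That leaves the path to walk, from the reactant end to the product end. Two conventions to keep straight for the walk. What follows is electronic energy at B3LYP-D3(BJ)/def2-SVP in the gas phase wherever nothing else is named, with each barrier counted from the complex of the two partners. Bond orders are Wiberg bond orders in the IAO basis.

The bonds to watch are C6-C5 and S2-C7. 1% into the stretch of the path in which the bonds change, the electronic energy at B3LYP-D3(BJ)/def2-SVP in the gas phase stands at 12.0 kcal/mol above the complex of the two partners; C6-C5 is 2.62 Å long (bond order 0.06), S2-C7 is 3.01 Å long (0.08).

How high is the saddle point? The climb comes out as a barrier in electronic energy above the complex of the two partners at B3LYP-D3(BJ)/def2-SVP in the gas phase that comes to 14.5 kcal/mol. Beside it stands a barrier in electronic energy above the complex of the two partners at ωB97M-V/def2-TZVP//B3LYP-D3(BJ)/def2-SVP in the gas phase that comes to 16.0 kcal/mol.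

Where does the transition state lie? The transition state lies at 18% of the stretch of the path in which the bonds change. How far have the bond changes come there? Judged by how far the bond changes have come, the transition state is early.

In how many stages do the bonds change? Along the path the bonds change in one stage. Do C6-C5 and S2-C7 change together or one after the other? C6-C5 and S2-C7 are about equally far along at the transition state. At which points of the stretch does each pass the midpoint of its change? C6-C5 reaches half of its change at 37% of the stretch of the path in which the bonds change, and S2-C7 reaches half of its change at 46% of that stretch.

Then look again at C6-C5 and S2-C7. 50% into the stretch of the path in which the bonds change, the electronic energy at B3LYP-D3(BJ)/def2-SVP in the gas phase stands at 9.3 kcal/mol below the complex of the two partners; C6-C5 is 1.66 Å long (bond order 0.88), S2-C7 is 2.58 Å long (0.67). The point at 50% of that stretch is not the path's end: its energy stands 69.9 kcal/mol above the minimum at the product end of the path. The calculation gives a reaction energy of -79.2 kcal/mol in electronic energy between the minima at the two ends of the path at B3LYP-D3(BJ)/def2-SVP in the gas phase. With the geometries unchanged, a better level, ωB97M-V/def2-TZVP, gives this step a reaction energy of -87.1 kcal/mol.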